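`O=c1o[cH:9][cH:2][cH:1][cH:7]1.CC(=O)/[CH:8]=[CH:6]/Cl>>CC(=O)[C@@H:8]1[C@@H:9]2OC(=O)[C@@H:7]([CH:1]=[CH:2]2)[C@H:6]1Cl`

`O=c1o[cH:9][cH:2][cH:1][cH:7]1.CC(=O)/[CH:8]=[CH:6]/C(F)(F)F>>CC(=O)[C@H:8]1[C@H:9]2OC(=O)[C@H:7]([CH:1]=[CH:2]2)[C@@H:6]1C(F)(F)F`

The two reactions shown share their class: either one, taken from left to right as drawn, is a Diels-Alder reaction of a 2-pyrone with an alkene.

Both reactions have the same pyrone on the left-hand side: a six-membered ring in which the ring oxygen and the carbonyl carbon are joined through a chain of four carbon atoms. Read from the ring oxygen, that chain runs C9, C2, C1, C7. Beside the pyrone stands, in both cases, an alkene with the double bond C6-C8 and an acetyl group on C8. The right-hand side of each reaction is one bicyclic molecule: a six-membered carbocycle with two opposite ring atoms linked through the oxygen and the carbonyl carbon of the former pyrone. Two bonds form, C7-C6 and C9-C8, and they join the two molecules of the left-hand side. The drawing shows no bond broken outright. C6-C8 drops to a single bond, as do C7-C1 and C2-C9, and C1-C2 rises to a double bond.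

One group separates the two reactions. The chloro member has a chlorine atom on C6, and the trifluoromethyl member has a trifluoromethyl group on C6, attached through its carbon. On the left-hand side this group sits on an end of the double bond C6-C8. On the right-hand side it sits on C6 as a ring substituent, on an end of the new bond C7-C6 and next to C8, an end of the new bond C9-C8.

Neither the kind of energy nor the level changes: each number is an electronic reaction energy at B3LYP-D3(BJ)/def2-SVP; a reaction energy is, for both members, the difference between the separate, relaxed molecules of the two sides, left-hand side subtracted from right-hand side; the four numbers rest on the structures optimised in the gas phase; lower means further towards the negative; at 1.0 kcal/mol or less apart, two reaction energies are too close to call.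

In the gas phase the reaction energy of the chloro member is -23.5 kcal/mol and that of the trifluoromethyl member -27.5 kcal/mol: the trifluoromethyl member is lower in reaction energy by 4.0 kcal/mol.

In a conductor-like polarizable continuum model of toluene the chloro member shows a reaction energy of -23.3 kcal/mol, the trifluoromethyl member one of -27.1 kcal/mol; the difference comes to 3.8 kcal/mol, and the lower value belongs to the trifluoromethyl member.

On paper, the trifluoromethyl member's reaction forwards and the chloro member's backwards add up to an exchange, whose energy is the trifluoromethyl member's reaction energy less the chloro member's.

The step from the gas phase to the conductor-like model of toluene changes the reaction energy of the chloro member by +0.2 kcal/mol and that of the trifluoromethyl member by +0.4 kcal/mol; the difference was -4.0 kcal/mol and becomes -3.8 kcal/mol: a change of 0.2 kcal/mol.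

For 178 pairs from 125 reactions of the class, the median sizes are 0.5 kcal/mol for the shift of a reaction energy and 0.2 kcal/mol for the change of a difference; in eight pairs out of ten the change stays at 0.4 kcal/mol or less; 124 pairs can be ranked in the gas phase, and in the conductor-like model of toluene the ranking is unchanged in 120, reversed in none and lost, as too close, in 4; this pair is part of that count.

For one more pair from the class, the difference in the conductor-like model of toluene can be put equal to the one in the gas phase, a rule that is off by 0.4 kcal/mol or less eight times out of ten; in 120 of the 124 ranked pairs the lower member stays the same; single reaction energies are shifted at least twice as much, 0.5 kcal/mol against 0.2 kcal/mol in the median; the accuracy of the continuum model is not what these counts test.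

This pair's own difference changes by 0.2 kcal/mol between the two settings, within the rule's 0.4 kcal/mol; the ranking is the same both times: the trifluoromethyl member lies lower in the gas phase and in the conductor-like model of toluene.

How often such an estimate holds was counted on some computed cases of the class; for further cases it may hold less often.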